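`C[S@@:7]([CH2:9][CH3:6])=[N:8]S(=O)(=O)c1ccco1`

The sulfur S7 of `[CH3:6][CH2:9][S@:7](C)=[N:8]S(=O)(=O)c1ccco1` carries three substituents as drawn: a methyl group, an ethyl group and the nitrogen N8, joined to it by a double bond. The ethyl group is bonded to S7 through its methylene carbon C9, and its methyl carbon C6 bears H6. N8 has no hydrogen and carries a sulfonyl group, whose sulfur is bonded to a furan ring at the carbon next to the ring oxygen. S7 is drawn with a defined configuration in the reactant. The step is drawn as `C[S@@:7]([CH2:9][CH3:6])=[N:8]S(=O)(=O)c1ccco1>>[CH2:6]=[CH2:9].C[S:7][NH:8]S(=O)(=O)c1ccco1`. As drawn, from left to right, this step is a syn elimination of a sulfilimine over five centres, the nitrogen taking the beta hydrogen, giving an alkene and a sulfenamide. H6 passes from C6 to N8: H6-C6 breaks and H6-N8 forms. C9-S7 breaks, which detaches the two ethyl carbons from sulfur as `[CH2:6]=[CH2:9]`, and C6-C9 rises to a double bond. The sulfur-nitrogen link, drawn double in the reactant, is drawn single in `C[S:7][NH:8]S(=O)(=O)c1ccco1`, where N8 bears the former H6 and S7 has two bonds, one to the methyl group and one to N8. Nothing was optimised in a solvent model: the gas-phase geometries are kept, and the energy in such a model is computed on them as they are; every barrier is taken from the reactant at its lowest located minimum; one level serves throughout, B3LYP-D3(BJ)/def2-SVP, and the energies are electronic. In the gas phase this step's barrier is 23.0 kcal/mol; in a conductor-like polarizable continuum model of toluene it is 25.5 kcal/mol: the change of medium shifts the barrier by +2.5 kcal/mol. With 75 steps of this class counted, the shift of the barrier has +1.7 kcal/mol as its median and +0.7 kcal/mol to +2.5 kcal/mol as the span of eight in ten; this step is one of the counted; it lies at the upper edge of that span. When a further step of the class is taken up, its barrier in the gas phase plus 1.7 kcal/mol stands for the one in the conductor-like model of toluene; the margin that goes with the estimate is 1.0 kcal/mol, the span's greatest distance from the median; that margin is on the change of medium alone; with 1.0 kcal/mol of margin on 1.7 kcal/mol, eight cases of ten share the sign of the shift, while its size runs from +0.7 kcal/mol to +2.5 kcal/mol. For the step at hand, 23.0 kcal/mol plus 1.7 kcal/mol gives 24.7 kcal/mol; the barrier computed in the conductor-like model of toluene is 25.5 kcal/mol; the two lie 0.8 kcal/mol apart, inside the margin; had nothing been added, 2.5 kcal/mol would lie between the two. This step's gas-phase barrier is better taken from ωB97M-V/def2-TZVP, which on the same geometries gives 34.5 kcal/mol.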